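`NC[CH:2]=[O:5].C[C:1](C)([NH2:9])[CH3:3]`

Which bonds change when aminoacetaldehyde meets tert-butylamine, and how high is the barrier of this step? The aldehyde carbon C2 of `NCC=O` carries one hydrogen and an aminomethyl group, and the nitrogen N9 of `C[C:1](C)([CH3:3])[NH2:9]` stands on C1, a carbon with three methyl groups, of which C3 is the one that reacts. The whole step as drawn is `NC[CH:2]=[O:5].C[C:1](C)([NH2:9])[CH3:3]>>C[C:1](C)=[NH:9].NC[CH:2]([OH:5])[CH3:3]`. In this step, as in every member of its class, a carbon-carbon bond forms, a hydrogen-oxygen bond forms, a carbon-carbon bond breaks, a hydrogen-nitrogen bond breaks, a carbon-nitrogen single bond becomes a double bond and a carbon-oxygen double bond becomes a single bond; the members are steps that start from two molecules, all from a public data set and recomputed here. Membership goes by the changing bonds and by which of them share an atom, not by what else the molecules bear; the largest member has 10 non-hydrogen atoms. N9 is a primary amine nitrogen with two hydrogens, and H9 is one of them. O5 is the carbonyl oxygen on C2. The new C3-C2 bond forms at the aldehyde carbon, and C1-C3 breaks. The N9-H9 bond breaks, and the new H9-O5 bond forms. C1-N9 rises to a double bond, and C2-O5 drops to a single bond. At the saddle point the reacting atoms C1, C3, C2, O5, H9 and N9 form a ring of six atoms. One product, `C[C:1](C)=[NH:9]`, is the imine of acetone, with C1 bearing two methyl groups and N9 bearing one hydrogen. The other, `[CH3:3][CH:2]([OH:5])CN`, is an amino alcohol, with a methyl group and a hydroxyl group on C2. In this class two molecules meet at the saddle point; level, geometries and harmonic frequencies: B3LYP-D3(BJ)/def2-SVP; ideal gases, 298.15 K, 1 atm each; barriers count from the separated molecules. A Gibbs free energy of activation adds to the electronic barrier the changes in zero-point energy, thermal enthalpy and, times minus the temperature, entropy. A correction of +11.6 kcal/mol leads from this step's barrier of 57.1 kcal/mol in electronic energy to 68.7 kcal/mol in free energy. Taken alone the entropy term amounts to +12.5 kcal/mol; joining two freely moving molecules into one unit at the saddle point trades translation and rotation for vibration. 92 steps counted for the class: a median correction of +11.3 kcal/mol, four in five between +9.6 kcal/mol and +12.6 kcal/mol; this step's correction lies inside that range. With only the electronic barrier of a further step in hand: add 11.3 kcal/mol, keep 1.7 kcal/mol as margin; at least four of five counted steps lay inside. Checked on this step itself: 68.4 kcal/mol from the rule, 68.7 kcal/mol from the calculation, a distance of 0.3 kcal/mol, inside the margin. This step's electronic barrier is better taken from ωB97M-V/def2-TZVP, which on the same geometries gives 67.8 kcal/mol.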